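The bonds to be made and broken can be read from the labelled reaction `N#Cc1ccc[c:3]([C:7](=O)[N:1]=[N+:2]=[N-:9])c1>>N#Cc1ccc[c:3]([N:1]=[C:7]=O)c1.[N:2]#[N:9]`: C3-N1 forms, while C3-C7 and N1-N2 break. As drawn, from left to right, this step is a Curtius rearrangement. The single reactant, `N#Cc1ccc[c:3]([C:7](=O)[N:1]=[N+:2]=[N-:9])c1`, is an acyl azide carried on a benzene ring. The ring atom C3 bears the carbonyl carbon C7, and a cyano group stands on the ring carbon meta to C3. C7 has three partners: C3, a doubly bonded oxygen and N1. N1 heads a chain of three nitrogens, N1, N2 and N9, drawn with two double bonds, a formal positive charge on the central atom N2 and a formal negative charge on the terminal atom N9, so the molecule as a whole is neutral. The step gives two products: the aryl isocyanate `N#Cc1ccc[c:3]([N:1]=[C:7]=O)c1` and dinitrogen, `[N:2]#[N:9]`. In the one step, C3 gives up C7 as its partner outside the ring and takes N1 in its place, and N1 is parted from N2. C3 stays in the ring and keeps its two ring bonds. C7-N1, single in the azide, rises to a double bond. N2-N9, drawn double in the azide, is drawn triple in the departing dinitrogen. What is new in the aryl isocyanate is the link from the ring through N1 to C7, with C7 now doubly bonded to both N1 and its oxygen, and with both formal charges gone. The cyano group and the other ring atoms stand apart from these changes, and every hydrogen stays on its carbon.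

Electronic energies in the gas phase, barriers from the reactant at its lowest located minimum; both levels on geometries from B3LYP-D3(BJ)/def2-SVP. From M06-2X/def2-TZVP to ωB97M-V/def2-TZVP this step's barrier goes from 36.3 kcal/mol to 31.9 kcal/mol: by -4.4 kcal/mol. For that change the class's median is -3.8 kcal/mol over 203 steps computed alike; eight of ten lie between -4.3 kcal/mol and -3.4 kcal/mol; this step lies under the lower end of that span. In eight of ten or more of these steps the class's median, added to the barrier at M06-2X/def2-TZVP, gave the barrier at ωB97M-V/def2-TZVP to within 0.5 kcal/mol: on a next step of the class computed alike allow for that much. This step's own sum, 32.5 kcal/mol, misses its barrier at ωB97M-V/def2-TZVP by 0.6 kcal/mol: more than the allowance.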